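`c1csc([C:3]#[N+:6][O-:8])c1.O=C/[CH:4]=[CH:2]/C(F)(F)F`

Two bonds have to be made, C3-C4 and O8-C2, and the drawing breaks none outright. The reaction as drawn is `c1csc([C:3]#[N+:6][O-:8])c1.O=C/[CH:4]=[CH:2]/C(F)(F)F>>O=C[C@@H:4]1[C:3](c2cccs2)=[N:6][O:8][C@H:2]1C(F)(F)F`. As drawn, from left to right, this step is a 1,3-dipolar cycloaddition of a nitrile oxide to an alkene.

On the left, C3 carries the thiophene ring and is tied to N6, and N6 is tied to O8. N6 bears a formal positive charge and O8 a formal negative one. In the other partner, C4 carries the aldehyde group, C2 carries the trifluoromethyl group, and a double bond joins the two. C4-C2 drops to a single bond. C3-N6 is triple in the drawing on the left and double in the drawing on the right. O8 stays bonded to N6 in both drawings, and in the product both formal charges are gone. C3, N6, O8, C2 and C4 now make up a five-membered ring, with the thiophene ring on C3, the aldehyde group on C4 and the trifluoromethyl group on C2.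

The height of the barrier and the place of the transition state on the path cannot be read off these drawings. Unless the sentence names something else, read every energy as electronic energy at B3LYP-D3(BJ)/def2-SVP in the gas phase and every barrier as measured from the complex of the two partners. Charges are IAO charges and bond orders are Wiberg bond orders in the IAO basis.

Along the path, the atoms to watch are C3 and C4 on one side and O8 and C2 on the other. 24% into the stretch of the path in which the bonds change, the electronic energy at B3LYP-D3(BJ)/def2-SVP in the gas phase stands at 10.3 kcal/mol above the complex of the two partners; C3-C4 is 2.42 Å long (bond order 0.13), O8-C2 is 2.30 Å long (0.15).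

Where on the path does the transition state lie? The transition state comes at 42% of the stretch of the path in which the bonds change.

How high does it stand? The calculation gives a barrier of 12.6 kcal/mol at B3LYP-D3(BJ)/def2-SVP in the gas phase, in electronic energy, above the complex of the two partners. Beside it stands a barrier of 14.3 kcal/mol at ωB97M-V/def2-TZVP//B3LYP-D3(BJ)/def2-SVP in the gas phase, in electronic energy, above the complex of the two partners.

How far have the two forming bonds got at that point? The two forming bonds have made 30% of their change in bond order at the transition state, on average: by that measure (under 40% early, over 60% late) it is early; where it lies on the way, in per cent of the stretch, is another measure. Along the path the bonds change in one stage. The optimised transition state has the reacting atoms in a ring of five atoms, and it is s-trans: the oxygen of the non-reacting carbonyl group on C4 lies on the side of its bond to C4 away from the double bond C4-C2.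

Where do C3-C4 and O8-C2 stand further along the path? 49% into the stretch of the path in which the bonds change, the electronic energy at B3LYP-D3(BJ)/def2-SVP in the gas phase stands at 12.1 kcal/mol above the complex of the two partners; C3-C4 is 2.15 Å long (bond order 0.37), O8-C2 is 2.06 Å long (0.37).

And what are C3-C4 and O8-C2 like at the far side of the stretch? 98% into that stretch the energy stands at -20.7 kcal/mol; C3-C4 is 1.63 Å long (bond order 0.90), O8-C2 is 1.55 Å long (0.87). The path goes on beyond the point at 98% of that stretch: the energy there is still 11.6 kcal/mol above the minimum at the product end of the path. The step as a whole has a -32.3 kcal/mol reaction energy at B3LYP-D3(BJ)/def2-SVP in the gas phase, in electronic energy, between the minima at the two ends of the path. With the geometries unchanged, a better level, ωB97M-V/def2-TZVP, gives this step a reaction energy of -42.6 kcal/mol.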